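`C[S@@:7](=[O:2])[CH2:3][CH2:5]CC#N>>C[S:7][OH:2].N#CC[CH:5]=[CH2:3]`

`C[S@@:7](=[O:2])[CH2:3][CH2:5]C=O>>C[S:7][OH:2].O=C[CH:5]=[CH2:3]`

As drawn, from left to right, either reaction is a sulfoxide syn elimination.

Common to the cyanomethyl member and the formyl member is the reacting core: a methyl sulfoxide whose sulfur S7 carries the oxygen O2 and the methylene carbon C3, with C3 joined to C5, which bears the hydrogen H5. In both reactions the H5-O2 bond forms. The H5-C5 bond breaks, the C3-S7 bond breaks, S7-O2 drops to a single bond, and C5-C3 rises to a double bond. The one group that differs stands on C5, an atom of the reacting core. In the cyanomethyl member C5 carries a methylene group bearing a cyano group; in the formyl member C5 carries a formyl group, bonded through its carbonyl carbon. The products of both include methanesulfenic acid, with the former H5 on O2. The alkene partner is `C=CCC#N` from the cyanomethyl member and `C=CC=O` from the formyl member.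

Which barrier is the lower is said only for gaps over 1.0 kcal/mol; a barrier means, for both members, the height above the reactant at its lowest located minimum; the energies in both media rest on the geometries optimised in the gas phase; the numbers compared are electronic energies at B3LYP-D3(BJ)/def2-SVP.

The barriers in the gas phase are 22.6 kcal/mol for the cyanomethyl member and 13.7 kcal/mol for the formyl member; the gap is 8.9 kcal/mol, and the lower barrier is the formyl member's.

The cyanomethyl member's barrier stands at 25.2 kcal/mol and the formyl member's at 14.7 kcal/mol in a conductor-like polarizable continuum model of toluene; the gap is 10.5 kcal/mol, and the lower barrier is the formyl member's.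

Going from the gas phase to the conductor-like model of toluene, the barrier of the cyanomethyl member moves by +2.6 kcal/mol, that of the formyl member by +1.0 kcal/mol; the gap, the formyl member's barrier less the cyanomethyl member's, goes from -8.9 kcal/mol to -10.5 kcal/mol: a move of 1.6 kcal/mol.

With 74 pairs of 69 reactions of this class counted, the median size of a barrier's move is 1.0 kcal/mol, that of a gap's move 0.3 kcal/mol; 0.8 kcal/mol or less holds for eight of ten gaps; 59 of the pairs have a gap that is called in the gas phase: in the conductor-like model of toluene the order is kept in 54 of these, turned round in none and too close to call in 5; this pair is one of those counted.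

Where a further pair of the class comes in, the estimate of the gap in the conductor-like model of toluene is the gap in the gas phase, to within 0.8 kcal/mol in eight cases of ten; against a gap's 0.3 kcal/mol, a barrier's own median move is 1.0 kcal/mol: twice as much or more; these numbers leave aside how near the continuum model comes to the truth.

For this pair the gap's move is 1.6 kcal/mol: beyond the 0.8 kcal/mol of eight in ten; and the order stands: the lower barrier is the formyl member's in the gas phase and in the conductor-like model of toluene.

How often such an estimate holds was counted on some computed cases of the class; for further cases it may hold less often.

A basis as small as def2-SVP describes oxidised sulfur poorly. With the geometries unchanged, a better level, ωB97M-V/def2-TZVP, gives gas-phase barriers of 35.2 kcal/mol for the cyanomethyl member and 22.2 kcal/mol for the formyl member.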